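`C[C@:3]1([CH:7]=O)[CH:4]=[CH:8][CH:5]=[C:9]1c1ccco1`

The core is a five-membered carbon ring with two double bonds. Its saturated corner, C3, carries a methyl group and a formyl group whose carbon is C7. The next ring carbon, C9, carries a furyl group and is part of the double bond to C5. The reaction as drawn is `C[C@:3]1([CH:7]=O)[CH:4]=[CH:8][CH:5]=[C:9]1c1ccco1>>C[C:3]1=[CH:4][CH:8]=[CH:5][C@@:9]1(c1ccco1)[CH:7]=O`.

As drawn, from left to right, this step is a [1,5]-sigmatropic shift of an acyl group around a cyclopentadiene ring.

C7-C3 breaks and C7-C9 forms. C3-C4 and C5-C8 rise to double bonds, while C9-C5 and C8-C4 drop to single bonds.

What should the structures lead one to expect? From the structures one would expect C7 to bridge C3 and C9 in the transition state. The forecaster reasoned that the carbonyl carbon could accept electron density from the ring in that bridge. It argued that a formyl group should therefore migrate more easily than an alkyl group. The forecaster reasoned that the furyl group would lose its conjugation with the ring once C9 became saturated. The step should then run uphill, and the transition state should come late. The forecaster judged that the lost conjugation and the second group on C9 would add to the barrier. It thought that the bridge would need both partial bonds at once, and it expected neither bond to change clearly ahead of the other. A single saddle with no intermediate was expected as well.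

The atoms to watch are C7, C3 and C9. The charges are IAO charges and the bond orders are of Wiberg's kind, in the IAO basis. The setting, unless another is named: electronic energy, B3LYP-D3(BJ)/def2-SVP, the gas phase, with a barrier measured from the minimum at the reactant end of the path. For C7 and its two partners, at 3% of the stretch of the path in which the bonds change, the electronic energy at B3LYP-D3(BJ)/def2-SVP in the gas phase is 5.1 kcal/mol above the minimum at the reactant end of the path, with C7-C9 at 2.31 Å (bond order 0.05), C7-C3 at 1.58 Å (0.86).

Where does the transition state lie? The transition state comes at 52% of the stretch of the path in which the bonds change. The blind forecast that the transition state would be late does not hold: judged by how far the bond changes have come at the transition state, 53% on average (under 40% early, over 60% late), the transition state is central; the per cent of the stretch says where it lies on the way, which is another measure.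

How high is this saddle? The climb comes out as a barrier of 25.9 kcal/mol at ωB97M-V/def2-TZVP//B3LYP-D3(BJ)/def2-SVP in the gas phase, in electronic energy, above the minimum at the reactant end of the path. On the path itself the calculation has a barrier of 24.5 kcal/mol at B3LYP-D3(BJ)/def2-SVP in the gas phase, in electronic energy, above the minimum at the reactant end of the path. The blind forecast of 25.0 kcal/mol for the barrier in electronic energy above the minimum at the reactant end of the path at B3LYP-D3(BJ)/def2-SVP in the gas phase proved 0.5 kcal/mol too high, which counts as a hit.

How far along the stretch is each bond at C7 half changed? C7-C3 is half changed at 46% of the stretch of the path in which the bonds change, and C7-C9 is half changed at 55% of that stretch. On the sequence: the blind forecast that the two bonds would change together along the path has the numbers leaning against it: they put the breaking of C7-C3 ahead of the forming of C7-C9, though not by enough on every measure for a firm call.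

As for the shape of the profile, the forecast that the path would run in one stage holds: the path runs in one stage.

Back at C7 and the same two bonds, at 99% of the stretch of the path in which the bonds change, the electronic energy at B3LYP-D3(BJ)/def2-SVP in the gas phase is 10.2 kcal/mol above the minimum at the reactant end of the path, with C7-C9 at 1.59 Å (bond order 0.84), C7-C3 at 2.34 Å (0.05).

The path goes on beyond the point at 99% of that stretch: the energy there is still 3.9 kcal/mol above the minimum at the product end of the path. The step shows a reaction energy of 6.3 kcal/mol at B3LYP-D3(BJ)/def2-SVP in the gas phase, in electronic energy, between the minima at the two ends of the path.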